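Which bonds are made and broken in the step `CC(=O)N(C)[CH2:5][C:6](=O)[N:1]=[N+:2]=[N-:4]>>CC(=O)N(C)[CH2:5][N:1]=[C:6]=O.[N:2]#[N:4]`, and what barrier does the calculation give for it?

The step drawn here, read from left to right, is a Curtius rearrangement.

The step has to make C5-N1 and to break C5-C6 and N1-N2; in the same step C6-N1 rises to a double bond and N2-N4 rises to a triple bond. The reactant is an acyl azide. Its carbonyl carbon C6 bears a doubly bonded oxygen, the methylene carbon C5 and the azide nitrogen N1. N1 has two neighbours, C6 and N2, and carries no hydrogen. In the azide chain a double bond joins N1 to N2 and a second double bond joins N2 to N4; N2 bears the formal positive charge and N4 the formal negative charge. C5 bears two hydrogens and is bonded to an amide nitrogen. That amide nitrogen also carries a methyl group and an acetyl group, and this whole amide part stands unchanged on both sides of the arrow. Of the three azide nitrogens, N1 stays in the organic product, while N2 and N4 leave it. One product is the isocyanate `CC(=O)N(C)[CH2:5][N:1]=[C:6]=O`: C5 now bears N1 in place of C6, and C6 carries two double bonds, one to N1 and one to its oxygen. The other product is dinitrogen, `[N:2]#[N:4]`, in which N2 and N4 carry no formal charge.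

The geometries come from B3LYP-D3(BJ)/def2-SVP; the barriers, electronic energies in the gas phase, count from the reactant at its lowest located minimum. This step's barrier is 34.7 kcal/mol at B3LYP/def2-SVP and 34.6 kcal/mol at B3LYP-D3(BJ)/def2-SVP: it moves by -0.1 kcal/mol. In its class, 203 steps computed alike, the same change comes to +0.3 kcal/mol in the median and to between -0.2 kcal/mol and +0.6 kcal/mol in eight of ten: this step lies inside that span. The class's median move, +0.3 kcal/mol, is small: what counts on a next step of this class computed alike is the allowance: the barrier at B3LYP/def2-SVP with the median added came within 0.5 kcal/mol of the barrier at B3LYP-D3(BJ)/def2-SVP in eight of ten or more of these steps. Held against this step: the sum, 35.0 kcal/mol, lies 0.4 kcal/mol from the barrier at B3LYP-D3(BJ)/def2-SVP, 34.6 kcal/mol: inside the allowance.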